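Start with what is drawn. The nitrile oxide `N#Cc1cccc([C:1]#[N+:9][O-:3])c1` carries its reacting carbon C1 directly on a benzene ring, and that ring bears a cyano group in the meta position. The partner `C[C:2]1=[CH:6]C1` is a three-membered ring with a double bond between C2 and C6. C2 bears a methyl group, C6 only a hydrogen. C1-C6 forms and O3-C2 forms, which gives `C[C@@:2]12C[C@@H:6]1[C:1](c1cccc(C#N)c1)=[N:9][O:3]2`, a five-membered ring that shares the C6-C2 edge with the three-membered one.

How high is the climb, and what comes back? The forecaster reasoned that the cyano group would pull electron density out of the aryl ring and help the dipole take density from the alkene. It reasoned that the double bond of the small ring is already bent, so that reaching the transition state should cost less than with an ordinary alkene. The barrier was therefore expected to be low. For the reaction energy the forecaster argued that two sigma bonds would replace two pi bonds, and that the change from cyclopropene to cyclopropane should add further driving force.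

Now the convention for the energies: barriers are counted from the separated molecules; unless something else is named they are given in electronic energy, in the gas phase, at ωB97M-V/def2-TZVP//B3LYP-D3(BJ)/def2-SVP. For this saddle point the calculation gives a barrier in electronic energy above the separated molecules at ωB97M-V/def2-TZVP//B3LYP-D3(BJ)/def2-SVP in the gas phase that comes to 9.2 kcal/mol. The blind forecast of 9.0 kcal/mol for the barrier in electronic energy above the separated molecules at ωB97M-V/def2-TZVP//B3LYP-D3(BJ)/def2-SVP in the gas phase lies 0.2 kcal/mol under the calculated value and counts as a hit. On the energy of the whole step, the blind forecast of -62.0 kcal/mol for the reaction energy in electronic energy between the separate, relaxed molecules of the two sides at ωB97M-V/def2-TZVP//B3LYP-D3(BJ)/def2-SVP in the gas phase lies 15.2 kcal/mol over the calculated value.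

That barrier is one of several ways of quoting the same saddle point. Zero-point energy is the vibrational energy that a molecule keeps even in its lowest state. With it included, going from electronic energy to electronic energy with zero-point energy at B3LYP-D3(BJ)/def2-SVP in the gas phase moves the barrier, counted from the separated molecules, by 0.6 kcal/mol, which counts as about the same. For the enthalpy, going from electronic energy to enthalpy at B3LYP-D3(BJ)/def2-SVP in the gas phase moves the barrier, counted from the separated molecules, by 0.3 kcal/mol, which counts as about the same. Free energy is another matter: going from electronic energy to free energy (harmonic, 1 atm) at B3LYP-D3(BJ)/def2-SVP in the gas phase raises the barrier, counted from the separated molecules, by 12.9 kcal/mol. With the low modes treated after Grimme and the standard state changed, one finds a barrier in free energy (low modes after Grimme, 1 M) above the separated molecules at ωB97M-V/def2-TZVP//B3LYP-D3(BJ)/def2-SVP in the gas phase that comes to 20.9 kcal/mol.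

Last, the same geometries at other levels: on the geometries optimised at B3LYP-D3(BJ)/def2-SVP, the saddle point's and those of the minima on both sides, the barrier in electronic energy above the separated molecules in the gas phase comes to 5.2 kcal/mol at B3LYP-D3(BJ)/def2-SVP, 7.4 kcal/mol at B3LYP-D3(BJ)/def2-TZVP, 9.9 kcal/mol at M06-2X/6-311+G(d,p), 9.6 kcal/mol at ωB97X-D/6-311+G(d,p) and 9.2 kcal/mol at ωB97M-V/def2-TZVP.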